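Let us start with what is drawn on the board. The reactant `C[C@@H:4]1[O:5][C:8](=O)[C@@H:1]1N` is a ring of four atoms: C1, C4, O5 and C8. C4 carries a methyl group and is bonded to the ring oxygen O5. C1 carries an amino group and is bonded to C8, the carbonyl carbon. The products are `C/[CH:4]=[CH:1]\N` and `O=[C:8]=[O:5]`. To get there, C1-C8 breaks and C4-O5 breaks. In the drawn structures C4-C1 rises to a double bond, and C8-O5 rises to a double bond as well. The reacting atoms are the ring itself, so we are looking at a four-membered transition state.

What would one say from the structures alone? The forecaster reasoned that a closed ring opening into two pi systems should pass through a single transition state with no intermediate. It thought that the substituents would decide which cleavage runs in front. The forecaster argued that stretching the carbon-oxygen bond would put positive charge on C4, and that the methyl group there would stabilise it. It reasoned that the amino group on C1 could also feed that charge through the nascent pi bond. The forecaster held that the opposite sequence would leave a carbanion-like C1 beside nitrogen, which it judged unfavourable. So it expected C4-O5 to change before C1-C8. For the height of the climb, the forecaster thought that breaking two sigma bonds in one event would be costly and that the two substituents should trim the cost. It expected the transition state to be central, since both bonds should be partly broken there.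

Now we walk the path, and we need two conventions. For the bonds, by bond order is meant the Wiberg bond order in the IAO basis. For the heights, energies are given in electronic energy at B3LYP-D3(BJ)/def2-SVP in the gas phase, unless something else is named, and a barrier is counted from the minimum at the reactant end of the path.

We look at the two ring bonds near the reactant end of the changing stretch: 1% into the stretch of the path in which the bonds change, the electronic energy at B3LYP-D3(BJ)/def2-SVP in the gas phase stands at 9.4 kcal/mol above the minimum at the reactant end of the path; C1-C8 is 1.52 Å long (bond order 0.91), C4-O5 is 1.68 Å long (0.79).

Where does the top of the path lie? The calculation places it as follows: the transition state lies at 51% of the stretch of the path in which the bonds change. On its position, the blind forecast that the transition state would be central holds: judged by how far the bond changes have come, the transition state is central.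

Beyond the top we look again at the same two bonds: 74% into the stretch of the path in which the bonds change, the electronic energy at B3LYP-D3(BJ)/def2-SVP in the gas phase stands at 23.3 kcal/mol above the minimum at the reactant end of the path; C1-C8 is 1.99 Å long (bond order 0.25), C4-O5 is 2.31 Å long (0.03).

Which of the two cleavages runs in front? On the sequence, the blind forecast that C4-O5 would change before C1-C8 along the path holds: along the path C1-C8 lags behind C4-O5. And on the shape of the profile, the forecast that the path would run in one stage holds: the path has a single stage.

How high is the climb? The calculation gives a barrier of 34.7 kcal/mol in electronic energy above the minimum at the reactant end of the path at B3LYP-D3(BJ)/def2-SVP in the gas phase. On the same geometries the second method gives a barrier of 39.0 kcal/mol in electronic energy above the minimum at the reactant end of the path at ωB97M-V/def2-TZVP//B3LYP-D3(BJ)/def2-SVP in the gas phase. As for the height, the blind forecast of 35.0 kcal/mol for the barrier in electronic energy above the minimum at the reactant end of the path at B3LYP-D3(BJ)/def2-SVP in the gas phase came out 0.3 kcal/mol too high, which counts as a hit.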